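What can be read off the drawings before any energy is named? The ring `O=[c:4]1[o:6][c:5](-c2ccc(Cl)cc2)[n:3][s:1]1` carries a 4-chlorophenyl group on C5, and the ring `O=c1oc(C(F)F)ns1` carries a difluoromethyl group on that same atom. Everything else in the two five-membered rings is drawn alike. The step of the 4-chlorophenyl member is drawn as `O=[c:4]1[o:6][c:5](-c2ccc(Cl)cc2)[n:3][s:1]1>>O=[C:4]=[O:6].Clc1ccc([C:5]#[N+:3][S-:1])cc1`. The difluoromethyl member runs the same way with its own group on C5. C5-O6 breaks and S1-C4 breaks. Carbon dioxide leaves, and a chain of C5, N3 and S1 remains. The varied group sits directly on an atom that loses a bond.

What should such a group do to the barrier? The forecaster pictured positive charge building across C5 and N3 on the way to the transition state. It reasoned that the aryl ring would share electron density with C5 and ease that charge. It reasoned that the difluoromethyl group would pull density away from that carbon and would offer no pi system. The forecaster expected the chlorine to trim part of the aryl advantage. The forecaster expected the 4-chlorophenyl member to have the lower barrier, and it guessed a figure for the gap.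

Unless something else is named, an energy here is an electronic energy at ωB97M-V/def2-TZVP on geometries from B3LYP-D3(BJ)/def2-SVP in the gas phase, and a barrier is counted from the reactant at its lowest located minimum. The blind forecast that the 4-chlorophenyl member would have the lower barrier holds: the barrier in electronic energy above the reactant at its lowest located minimum at ωB97M-V/def2-TZVP//B3LYP-D3(BJ)/def2-SVP in the gas phase for the difluoromethyl member, 47.8 kcal/mol, is higher than that for the 4-chlorophenyl member, 42.0 kcal/mol. For the size, the blind forecast of 2.5 kcal/mol for the gap by which the 4-chlorophenyl member would lie below the other, both barriers taken in electronic energy above the reactant at its lowest located minimum at ωB97M-V/def2-TZVP//B3LYP-D3(BJ)/def2-SVP in the gas phase, came out 3.3 kcal/mol too small. The barrier in electronic energy above the reactant at its lowest located minimum at ωB97M-V/def2-TZVP//B3LYP-D3(BJ)/def2-SVP in the gas phase of the difluoromethyl member lies 5.8 kcal/mol above that of the 4-chlorophenyl member.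

What has to be known next is how each bond stands at each transition state. Bond orders are Wiberg bond orders in the IAO basis, at B3LYP-D3(BJ)/def2-SVP. The group sits on C5. The bond to ask about now is C5-O6. How long is it? C5-O6 at the transition state of the 4-chlorophenyl member, 2.05 Å, is longer than that bond at the transition state of the difluoromethyl member, 1.98 Å. How much of its change in bond order has it made? The share of its change in bond order that C5-O6 has made at the transition state of the 4-chlorophenyl member, 74%, and that at the transition state of the difluoromethyl member, 72%, are about the same.

Then S1-C4, a bond with neither atom joined to C5. What length does it have? S1-C4 at the transition state of the 4-chlorophenyl member, 2.20 Å, is shorter than that bond at the transition state of the difluoromethyl member, 2.30 Å. And its share of the change? The share of its change in bond order that S1-C4 has made at the transition state of the difluoromethyl member, 56%, is larger than that at the transition state of the 4-chlorophenyl member, 50%. Inside each member, which of the two bonds is further along? At the transition state of the 4-chlorophenyl member, C5-O6 is further along than S1-C4, and at the transition state of the difluoromethyl member, C5-O6 is further along than S1-C4. Where on the path does the saddle point stand? The transition state is late in both members.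

Where does the step end, once the fragments have separated? The reaction energy in electronic energy between the separate, relaxed molecules of the two sides at ωB97M-V/def2-TZVP//B3LYP-D3(BJ)/def2-SVP in the gas phase for the difluoromethyl member, 25.2 kcal/mol, is higher than that for the 4-chlorophenyl member, 22.3 kcal/mol. One more check is owed: the barriers at the level of the geometries. The barrier in electronic energy above the reactant at its lowest located minimum at B3LYP-D3(BJ)/def2-SVP in the gas phase for the 4-chlorophenyl member, 34.2 kcal/mol, is lower than that for the difluoromethyl member, 39.0 kcal/mol.

Which distance at the transition state goes along with the barrier in this pair?

In this pair the lower barrier in electronic energy above the reactant at its lowest located minimum at ωB97M-V/def2-TZVP//B3LYP-D3(BJ)/def2-SVP in the gas phase goes with the shorter S1-C4 distance at the transition state.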